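Which bonds have to be made and broken between the labelled atoms of `O=[C:2]1[CH2:4][C:6](c2cc(F)cc(F)c2)=[CH:8][CH2:3][O:1]1>>O=[C:2]=[O:1].Fc1cc(F)cc([C:6](=[CH2:4])[CH:8]=[CH2:3])c1`?

As drawn, from left to right, this step is a retro-hetero-Diels-Alder loss of carbon dioxide from a 3,6-dihydro-2-pyranone to a diene.

Two single bonds break: C4-C2 and C3-O1. Both belong to one ring, and no pair of atoms that stood apart in the reactant becomes bonded. The remaining changes lie in the order of bonds that are already there. C4-C6 rises to a double bond, C8-C3 rises to a double bond, O1-C2 rises to a double bond, and C6-C8 drops to a single bond.

What does the reactant look like around these atoms? Its ring has six members, running O1, C2, C4, C6, C8, C3 and back to O1. C2 is the carbonyl carbon of the ester group; it bears an oxygen outside the ring and is bonded to O1 inside it. C4 and C3 are methylene carbons, C4 between C2 and C6, C3 between C8 and O1. The one carbon-carbon double bond of the ring joins C6 to C8, and C8 bears one hydrogen.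

Where is the substituent? C6 bears an aryl group, a phenyl ring with fluorine atoms at both positions meta to C6. These two fluorine atoms stand on no bond that changes, and C3, C4 and C8 carry hydrogen alone.

What comes out? Carbon dioxide, C2 with its two oxygens, splits off, and the ring is gone. The four carbons C4, C6, C8 and C3 remain as an open chain, the diene, with methylene ends and the aryl group on C6.

Gas phase, electronic energies, barriers from the reactant at its lowest located minimum; the geometries come from B3LYP-D3(BJ)/def2-SVP.

+5.4 kcal/mol: by so much this step's barrier moves from B3LYP-D3(BJ)/def2-SVP, 37.8 kcal/mol, to ωB97M-V/def2-TZVP, 43.2 kcal/mol.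

In its class, 476 steps computed alike, the same change comes to +5.8 kcal/mol in the median and to between +4.9 kcal/mol and +7.3 kcal/mol in eight of ten: this step lies inside that span.

What to allow for on a next step of this class computed alike: 1.5 kcal/mol around the barrier at B3LYP-D3(BJ)/def2-SVP with the class's median added, as in eight of ten or more of these steps.

On this step itself 37.8 kcal/mol with the median added gives 43.6 kcal/mol, 0.4 kcal/mol from the 43.2 kcal/mol at ωB97M-V/def2-TZVP: within that allowance.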